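The forecaster could see the two drawn molecules, the bonds that change, the level of theory and the medium; it could see no energy, no length and no bond order from the calculation. The step itself is `[O:7]=[CH:5][NH2:4].C=C[CH:8](N)[OH:1]>>[OH:7][CH2:5][NH2:4].C=C[C:8](N)=[O:1]`. As to the names, partner A is `C=C[CH:8](N)[OH:1]`, which bears O1, H8, C8 and H1, and partner B is `[NH2:4][CH:5]=[O:7]`, which bears N4, C5 and O7. In partner A the carbon C8 carries the hydrogen H8, an amino group, a vinyl group and the hydroxyl oxygen O1, which in turn carries H1. In partner B the carbon C5 is doubly bonded to O7 and singly bonded to the nitrogen N4. Read off the structures, C5-H8 forms and O7-H1 forms, while H8-C8 breaks and H1-O1 breaks. C8-O1 rises to a double bond and C5-O7 drops to a single bond. The atoms C8, H8, C5, O7, H1 and O1 make up a ring of six at the transition state, and N4 lies outside it.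

The forecaster pictured both hydrogens migrating within this one cyclic arrangement. It reasoned that the amino group on C8 would help the carbon to give up H8, and that the emerging carbonyl group would be conjugated with the amino and vinyl groups. The forecaster thought that C5 would be a reluctant acceptor, since its own amino group should reduce its electrophilicity. The barrier was expected to be that of a demanding cyclic transfer, which the amino group on C8 should ease somewhat. The forecaster judged the transfer of H8 between the carbons to be the harder event, so that C5-H8 should still be stretched at the saddle point. It reasoned that the transfer of H1 between the oxygens would be easier, and that H1 would have moved a shorter way from O1. The forecaster assumed that the energies of the two sides would lie close, so the transition state was expected to be central.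

The geometry comes first. The optimised saddle point has C5-H8 measuring 1.33 Å at the transition state, against C5-H8 measuring 1.11 Å at the product end of the path. On this carbon-hydrogen distance, the blind forecast of 1.40 Å for C5-H8 at the transition state came out 0.07 Å too long, which counts as a hit. The bond that gives up the same hydrogen starts with H8-C8 measuring 1.11 Å at the reactant end of the path and shows H8-C8 measuring 1.40 Å at the transition state. On the oxygen side of the ring the calculation finds H1-O1 measuring 0.98 Å at the reactant end of the path and H1-O1 measuring 1.10 Å at the transition state. The forecast of 1.12 Å for H1-O1 came out 0.02 Å too long, which counts as a hit. The partner bond of that hydrogen appears with O7-H1 measuring 1.32 Å.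

How far each bond has come is the next question, and a convention is needed for it: by bond order is meant the Wiberg bond order in the IAO basis, by charge the IAO charge, at B3LYP-D3(BJ)/def2-SVP. For the hydrogen between the carbons, C5-H8 has covered 53% of the way to its product bond order at the transition state, and H8-C8 has covered 56% of the way to its product bond order. For the hydrogen between the oxygens, O7-H1 has covered 38% of the way to its product bond order, and H1-O1 has covered 37% of the way to its product bond order. Over the whole ring, on average the four forming and breaking bonds stand at 46% of their change in bond order. Regarding the place of the saddle point along the path, the blind forecast that the transition state would be central holds: the saddle point is central.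

The height of the saddle point remains. For the energies, barriers are counted from the complex of the two partners; unless something else is named they are given in electronic energy, in the gas phase, at M06-2X/def2-TZVP//B3LYP-D3(BJ)/def2-SVP. The two ends of the path are connected by a reaction energy in electronic energy between the minima at the two ends of the path at M06-2X/def2-TZVP//B3LYP-D3(BJ)/def2-SVP in the gas phase that comes to -6.1 kcal/mol. A second functional on the same geometries yields a 42.2 kcal/mol barrier in electronic energy above the complex of the two partners at ωB97M-V/def2-TZVP//B3LYP-D3(BJ)/def2-SVP in the gas phase. The climb itself comes out as a 40.5 kcal/mol barrier in electronic energy above the complex of the two partners at M06-2X/def2-TZVP//B3LYP-D3(BJ)/def2-SVP in the gas phase. Set against that value, the blind forecast of 30.0 kcal/mol for the barrier in electronic energy above the complex of the two partners at M06-2X/def2-TZVP//B3LYP-D3(BJ)/def2-SVP in the gas phase came out 10.5 kcal/mol too low.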